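Bonds to make and break, read off the drawn step: `[OH+]=C([CH:2]=[CH2:8])[C:1](F)=[CH2:9]>>OC1=[C:1](F)[CH2:9][CH2:8][CH+:2]1`. C8-C9 forms, and it is the one new bond. Nothing breaks outright. C8-C2 drops to a single bond and C1-C9 drops to a single bond.

Now the left side, atom by atom, because I always mix up the arms. The central carbon, which has no label, carries the hydroxyl group and is drawn with a double bond to that oxygen. The formal positive charge stands on the oxygen. Two arms hang on the central carbon. One arm is C2 double-bonded to C8: C2 bears one hydrogen and C8 is a methylene end. The other arm is C1 double-bonded to C9: C1 bears the fluorine and C9 is a methylene end. That gives an open chain of five carbons, C8, C2, the central carbon, C1, C9, and its two end atoms are the pair that has to meet. Joining them closes a five-membered ring, so every carbon of the chain ends up in the ring.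

The right side, `OC1=[C:1](F)[CH2:9][CH2:8][CH+:2]1`, is that ring. Going round it: the central carbon, C1, C9, C8, C2, and back to the central carbon. The hydroxyl group stays on the central carbon, now with a single bond to the oxygen. As drawn, the ring double bond lies between the central carbon and C1, and the fluorine stays on C1. C9 and C8 are two neighbouring methylene carbons. The formal positive charge stands on C2, which keeps its one hydrogen. No atom comes or goes, so this is one cation turning into another.

So how high is the pass between these two structures, and how far does its height differ from one setting to another?

Energies are electronic, at B3LYP-D3(BJ)/def2-SVP; the barrier is counted from the minimum at the reactant end of the path; each number in a solvent rests on single points at the gas-phase geometries and is set against the gas phase; 0.5 kcal/mol or less counts as about the same.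

The calculation finds a barrier of 17.9 kcal/mol in the gas phase for forming C8-C9.

The conductor-like model lowers the barrier by 1.6 kcal/mol in acetonitrile and lowers it by 0.9 kcal/mol in toluene.

SMD lowers the barrier by 2.6 kcal/mol in acetonitrile and lowers it by 1.6 kcal/mol in toluene.

For acetonitrile SMD leaves the barrier 1.0 kcal/mol below the conductor-like model's, the larger of the two gaps between the models.

The charges are IAO charges.

The labelled atoms are the four carbons of the two arms, C2 and C8 on one and C1 and C9 on the other: C8-C9 forms between the methylene ends, C8-C2 drops to a single bond and C1-C9 drops to a single bond.

The labelled atoms bear about as much charge, whatever its sign, at the transition state as at the reactant end of the path.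

Take 100 steps computed alike whose labelled atoms bear about as much charge, signs aside, at the transition state: acetonitrile in the conductor-like model lowers the barrier in 48 of them, leaves it about the same in 35 and raises it in 17; this step is among the 48 with the lower barrier; in SMD acetonitrile lowers this step's barrier.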